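The forecaster thought of one carbon on seeing the two drawings: the ring carbon carrying the trifluoromethyl group. The step in question is `[CH:3]#[N+:6][CH2-:1].FC(F)(F)[C:2]1=[CH:5]CCC1>>FC(F)(F)[C@:2]12CCC[C@H:5]1[CH:3]=[N:6][CH2:1]2`.

The step drawn here, read from left to right, is a 1,3-dipolar cycloaddition of a nitrile ylide to an alkene. Partner A is `[CH:3]#[N+:6][CH2-:1]`, which bears C1, C3 and N6, and partner B is `FC(F)(F)[C:2]1=[CH:5]CCC1`, which bears C2 and C5. Partner A is an open chain of three heavy atoms, running from C3 through N6 to the methylene carbon C1. Partner B is a five-membered carbon ring with its double bond between C2 and C5, and the trifluoromethyl group stands on C2. Two bonds must form, C3-C5 and C1-C2, and C5-C2 drops to a single bond while C3-N6 drops from a triple to a double bond. The product is a pair of fused five-membered rings.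

The forecaster reasoned that the methylene end C1 would act as the nucleophile (probably a mistake, as the nucleophilic end of a simple nitrile ylide is usually the nitrile carbon, here C3) and would have to bond to C2. From its premise about C1, it reasoned that this pairing would be the electronically less natural one, because the ring carbon remote from the group should be the one activated toward a nucleophile. The forecaster argued that C1 would also have a harder approach to a carbon flanked by that group and the ring. On that view, both effects should raise the barrier relative to a plain addition of this dipole. The forecaster expected C1-C2 to be the longer of the two forming bonds at the saddle point. C3-C5 should be a little shorter, since it would form at the easier ring carbon. The forecaster judged that both distances would stay above a covalent length, and that the transition state would be early.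

Now the optimised saddle point. For the bond at the ring carbon without the group, the structure has C3-C5 at 2.37 Å at the transition state. The forecast of 2.25 Å for C3-C5 proved 0.12 Å too short, which counts as a hit. The bond at the substituted carbon stands as C1-C2 at 2.55 Å. The forecast of 2.30 Å for C1-C2 proved 0.25 Å too short. For scale, the finished bonds come out as C3-C5 at 1.51 Å at the product end of the path and C1-C2 at 1.56 Å. Along the path the bonds change in one stage.

How high is the climb to that structure? Unless the sentence names something else, read every energy as electronic energy at ωB97M-V/def2-TZVP on geometries from B3LYP-D3(BJ)/def2-SVP in the gas phase and every barrier as measured from the separated molecules. Keeping the structures of the saddle point and of the minima on both sides as B3LYP-D3(BJ)/def2-SVP gave them, the barrier in electronic energy above the separated molecules in the gas phase is 4.2 kcal/mol at B3LYP-D3(BJ)/def2-TZVP, 6.3 kcal/mol at ωB97X-D/def2-TZVP and 4.5 kcal/mol at ωB97M-V/def2-TZVP. The blind forecast of 14.0 kcal/mol for the barrier in electronic energy above the separated molecules at ωB97M-V/def2-TZVP//B3LYP-D3(BJ)/def2-SVP in the gas phase proved 9.5 kcal/mol too high. Over the whole step the calculation reports a -79.8 kcal/mol reaction energy at ωB97M-V/def2-TZVP//B3LYP-D3(BJ)/def2-SVP in the gas phase, in electronic energy, between the separate, relaxed molecules of the two sides.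

Next, the orbitals of the two molecules. Partner A has the HOMO of partner A at -5.8 eV at B3LYP-D3(BJ)/def2-SVP and the LUMO of partner A at -0.5 eV at B3LYP-D3(BJ)/def2-SVP. Partner B has the HOMO of partner B at -7.3 eV at B3LYP-D3(BJ)/def2-SVP and the LUMO of partner B at -0.4 eV at B3LYP-D3(BJ)/def2-SVP. The gap from the HOMO of partner B to the LUMO of partner A at B3LYP-D3(BJ)/def2-SVP, 6.8 eV, is larger than the gap from the HOMO of partner A to the LUMO of partner B at B3LYP-D3(BJ)/def2-SVP, 5.4 eV.

How much electron density has moved once the two molecules meet at the saddle point? Here a definition is needed: by bond order is meant the Wiberg bond order in the IAO basis, by charge the IAO charge, at B3LYP-D3(BJ)/def2-SVP. In the calculation, partner A has given up 0.13 e of charge at the transition state, and partner B has taken up 0.13 e of charge at the transition state.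

What remains is how far the bonds have come. The two new bonds carry a C3-C5 bond order of 0.26 at the transition state and a C1-C2 bond order of 0.20. The two bonds already present in the starting molecules carry a C5-C2 bond order of 1.59 and an N6-C1 bond order of 1.49. C3-C5 has made 26% of its change in bond order, and C1-C2 has made 20% of its change in bond order. On average the two forming bonds stand at 23% of their change in bond order, and the structure has a synchronicity of 0.89 at the transition state. The blind forecast that the transition state would be early holds: the saddle point is early.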